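Start with the ether `[CH2:3]=[CH:9][CH2:11][O:13][c:5]1[cH:4][cH:2][c:6](C2CCC2)[cH:10][cH:7]1`. An allyl group hangs on O13, with C11 as its attached end and C3 as its free end. O13 sits on the ring carbon C5, C4 next to C5 carries a hydrogen, and the cyclobutyl ring stands on C6, across the benzene ring from C5. The step as drawn is `C1CC([c:6]2[cH:2][cH:4][c:5]([O:13][CH2:11][CH:9]=[CH2:3])[cH:7][cH:10]2)C1>>C1CC([C:6]2=[CH:2][C@H:4]([CH2:3][CH:9]=[CH2:11])[C:5](=[O:13])[CH:7]=[CH:10]2)C1`. C4-C3 forms and O13-C11 breaks, while C5-O13 and C9-C11 rise to double bonds and C9-C3 drops to a single bond. As drawn, from left to right, this step is a Claisen-type [3,3]-sigmatropic rearrangement of an allyl vinyl or allyl aryl ether, sulfide or amine.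

How high is the barrier of this step, and which number deserves that name? Which kind of energy is being counted, and from which zero? A sceptic asks for these terms before accepting any figure. Unless something else is named, an energy here is an electronic energy at ωB97M-V/def2-TZVP on geometries from B3LYP-D3(BJ)/def2-SVP in the gas phase and a barrier is counted from the reactant at its lowest located minimum. The saddle point in the calculation is a chair, and the climb to it comes out as a barrier of 40.7 kcal/mol in electronic energy above the reactant at its lowest located minimum at ωB97M-V/def2-TZVP//B3LYP-D3(BJ)/def2-SVP in the gas phase.

What becomes of that figure once zero-point energy is counted? The calculation then has a barrier of 39.2 kcal/mol in electronic energy with zero-point energy above the reactant at its lowest located minimum at ωB97M-V/def2-TZVP//B3LYP-D3(BJ)/def2-SVP in the gas phase.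

The enthalpy of activation is the heat content of the transition state minus that of the reactant, at constant pressure. For this step the calculation arrives at a barrier of 38.9 kcal/mol in enthalpy above the reactant at its lowest located minimum at ωB97M-V/def2-TZVP//B3LYP-D3(BJ)/def2-SVP in the gas phase.

What does free energy say? The harmonic treatment brings a barrier of 39.9 kcal/mol in free energy (harmonic, 1 atm) above the reactant at its lowest located minimum at ωB97M-V/def2-TZVP//B3LYP-D3(BJ)/def2-SVP in the gas phase. A check on the cheaper level is worth making as well: at B3LYP-D3(BJ)/def2-SVP in the gas phase, free energy (harmonic, 1 atm) in place of electronic energy moves the barrier, counted from the reactant at its lowest located minimum, by 0.8 kcal/mol: the two values count as about the same.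

How much hangs on the low modes? Treated after Grimme, they give a barrier of 39.6 kcal/mol in free energy (low modes after Grimme, 1 atm) above the reactant at its lowest located minimum at ωB97M-V/def2-TZVP//B3LYP-D3(BJ)/def2-SVP in the gas phase.

The standard state still has to be named. With that choice made, the calculation has a barrier of 39.6 kcal/mol in free energy (low modes after Grimme, 1 M) above the reactant at its lowest located minimum at ωB97M-V/def2-TZVP//B3LYP-D3(BJ)/def2-SVP in the gas phase.

From where is the climb counted? All the figures so far start at the reactant's lowest minimum. A careful reader asks for a second count as well. That count stands at a barrier of 40.1 kcal/mol in electronic energy above the minimum at the reactant end of the path at ωB97M-V/def2-TZVP//B3LYP-D3(BJ)/def2-SVP in the gas phase.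

Where does the step lead? It ends at `[CH2:11]=[CH:9][CH2:3][C@H:4]1[CH:2]=[C:6](C2CCC2)[CH:10]=[CH:7][C:5]1=[O:13]`, where the ring carries a carbonyl group at C5 and the allyl group at C4. The step shows a reaction energy that comes to 9.4 kcal/mol in electronic energy between the minima at the two ends of the path at ωB97M-V/def2-TZVP//B3LYP-D3(BJ)/def2-SVP in the gas phase. The step has a reaction energy that comes to 11.4 kcal/mol in electronic energy between the minima at the two ends of the path at B3LYP-D3(BJ)/def2-SVP in the gas phase.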